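A: Read the groups off the drawing, `C[C:8](=[CH2:7])[N-:6][N+:4]#[C:2]c1ccco1>>C[C:8]1=[N:6][N:4]=[C:2](c2ccco2)[CH2:7]1`: a furan ring sits on C2, a methyl group sits on C8, and C7 is a bare methylene end carrying two hydrogens.

B: And what links those carbons?

A: C2 is triply bonded to N4, N4 is joined to N6, and N6 is joined to C8. N4 bears the formal plus charge, N6 the formal minus charge, and C8 and C7 share a double bond.

B: What has to change on the way to `CC1=NN=C(c2ccco2)C1`?

A: One new bond forms, C2-C7, and no bond breaks outright. C8-C7 drops to a single bond, C2-N4 drops to a double bond, and N6-C8 rises to a double bond. The new ring in the drawn product has five members.

A: The step drawn here, read from left to right, is a 1,5-electrocyclisation of an N-vinyl nitrile imine.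

B: How close do C2 and C7 get at the saddle point, and how much of their bond exists there?

A: The saddle point, with a single imaginary frequency of 400i cm-1, has C2-C7 measuring 2.39 Å at the transition state. The path closes with C2-C7 measuring 1.50 Å at the product end of the path. For the bonding, charges are IAO charges and bond orders are Wiberg bond orders in the IAO basis, at B3LYP-D3(BJ)/def2-SVP. The optimised structure has a C2-C7 bond order of 0.31 at the transition state, and C2-C7 has covered 25% of the way to its product bond order.

B: And the bonds of the old chain at that point?

A: There the calculation shows a C8-C7 bond order of 1.54, an N6-C8 bond order of 1.30 and a C2-N4 bond order of 1.90.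

B: Where does that place the saddle point between the two ends, and does the path pause anywhere?

A: This is an early transition state. Along the path the bonds change in one stage.

B: Does either end of the forming bond shift in charge on the way there?

A: The methylene end shows a charge of -0.37 e on C7 at the reactant end of the path and a charge of -0.37 e on C7 at the transition state. At the other end, a charge of -0.03 e on C2 at the reactant end of the path stands beside a charge of 0.01 e on C2 at the transition state.

B: How high is the climb?

A: First the terms: what follows is electronic energy at PBE0-D3(BJ)/def2-TZVP on geometries from B3LYP-D3(BJ)/def2-SVP in the gas phase wherever nothing else is named, with each barrier counted from the reactant at its lowest located minimum. The calculation gives a 14.1 kcal/mol barrier at PBE0-D3(BJ)/def2-TZVP//B3LYP-D3(BJ)/def2-SVP in the gas phase, in electronic energy, above the reactant at its lowest located minimum.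

B: What happens to that climb in a polar continuum?

A: The barrier, counted from the reactant at its lowest located minimum, falls by 2.0 kcal/mol on the way from the gas phase into the SMD (solvation model based on density) continuum model of acetonitrile, at B3LYP-D3(BJ)/def2-SVP, in electronic energy.

B: And where does the step end?

A: The computed step closes with a reaction energy of -47.7 kcal/mol at PBE0-D3(BJ)/def2-TZVP//B3LYP-D3(BJ)/def2-SVP in the gas phase, in electronic energy, between the reactant and the product, each at its lowest located minimum.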